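I start with the drawing: `Fc1ccc(-[c:7]2nc(-c3ccccc3)[nH:4][c:9]2-[c:1]2[c:6]3[cH:5]c[nH]c3nc[n:8]2)[cH:3]c1`. I begin at the fluorine on its six-membered ring and walk inward. That ring is bonded to C7 of a five-membered ring holding two nitrogens. The same five-membered ring also carries a plain phenyl ring on the carbon between those nitrogens. Next along from C7 I reach C9, which is also bonded to N4. From C9 a bond runs to C1 of a pyrimidine ring, and that ring is fused to a five-membered ring holding one nitrogen. The moving part is C9-C1. What happens here is a turn about the bond between two aromatic rings, through the plane. Around C9-C1, C7 bears an aryl ring, N4 bears a hydrogen, C6 belongs to a fused ring and N8 is bare. We ran OrbMol v2, a neural network potential.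

The forecaster saw only the drawing and the motion. It thought both rings were crowded beside the bond: C6 holds the peri hydrogen H5 towards the neighbour, N8 offers only a lone pair, N4 carries the small H4, and C7 carries the bulky fluorophenyl ring. It judged that in the flat form the fluorophenyl ring faces the open N8, a sensible pairing, and can turn away with H3 brushing the lone pair. It took the main penalty to be H4 pressing on H5, two positive hydrogens repelling, with some relief from angle splaying. It reckoned conjugation would pay back a little at planarity, leaving a modest barrier, yet larger than for a plain biaryl with two ortho hydrogens. It also held that the peri hydrogen forbids a flat minimum, while conjugation and a weak pull of H4 towards N8 in the other arrangement keep the start from perpendicular.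

Now I leave the forecast and read the calculation. Which edge meets which? In the flat form C7 lines up with N8, and N4 with C6. A second flat form, C7 beside C6, was left out. How far does the turn go? The twist about C9-C1 moves from about 30° through 3° at the top to about 40°. At the top the dihedral angle C7-C9-C1-C6 comes to 175°. On the twist at the start the forecaster said 42°, which is about 12° too wide. I look at who meets whom. Where C7 passes N8, H3···N8 closes to 2.58 Å at the top. On the edge where N4 faces C6, the closest contact at the top is H4···H5 at 1.89 Å. What do the ring angles do? The angle N4-C9-C1 goes from 121° at the outset to 122° at the top and to 119° at the finish. Does the bond itself stretch? C9-C1 stays at 1.46 Å throughout. Now I turn to the energies. Numbers mean electronic energy, gas phase, with barriers from the first minimum. The two minima lie 0.3 kcal/mol apart, too little to call one the lower. The calculation gives a 1.7 kcal/mol barrier. Only one starting conformer was followed. On the barrier the forecaster said 6.0 kcal/mol, which is 4.3 kcal/mol too high. One last note on my numbers. The potential learned from ωB97M-V/def2-TZVPD.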